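`CC(C)(C)[C:5]1=[C:10](c2ccco2)[C:7](=[O:1])[C:9](=[O:4])[O:8]1`

In the reactant, a tert-butyl group sits on C5, and a furyl group, bound through the carbon next to its ring oxygen, sits on C10: `CC(C)(C)[C:5]1=[C:10](c2ccco2)[C:7](=[O:1])[C:9](=[O:4])[O:8]1>>CC(C)(C)[C:5]([C:10](c1ccco1)=[C:7]=[O:1])=[O:8].[C-:9]#[O+:4]`. As drawn, from left to right, this step is a loss of carbon monoxide from a furan-2,3-dione to an alpha-oxoketene. The five-membered ring of the reactant runs from O8 through C5, C10, C7 and C9 back to O8. C5 and C10 share the one carbon-carbon double bond of this ring. C7 carries O1 as a ketone carbonyl, while C9, bonded to both C7 and O8, carries O4 as a second carbonyl. Two bonds break: O8-C9 and C9-C7. With both gone, C9 has O4 as its sole partner and leaves as carbon monoxide, `[C-:9]#[O+:4]`. The ring is thereby opened, and the remaining atoms make up the open-chain product `CC(C)(C)[C:5](=[O:8])[C:10](=[C:7]=[O:1])c1ccco1`. O8-C5 rises to a double bond, which makes C5 a ketone carbon between the tert-butyl group and C10. C10-C5 drops to a single bond. C7-C10 rises to a double bond, and C7 is then doubly bonded to both C10 and O1, the cumulated ketene unit of the product. C9-O4 is drawn double in the reactant and triple in carbon monoxide, which bears a formal negative charge on C9 and a formal positive charge on O4. Every structure stays as optimised in the gas phase; a solvent model changes the energy alone; one level serves throughout, B3LYP-D3(BJ)/def2-SVP, and the energies are electronic; every barrier is taken from the reactant at its lowest located minimum. This step's barrier stands at 34.8 kcal/mol in the gas phase and at 37.0 kcal/mol in a conductor-like polarizable continuum model of acetonitrile: the change of medium shifts the barrier by +2.2 kcal/mol. In the class as counted, 368 steps, eight of ten shifts lie from +1.8 kcal/mol to +3.7 kcal/mol, around a median of +3.1 kcal/mol; this step, itself counted, lies within that span. For a further step that belongs to this class, add 3.1 kcal/mol to the value in the gas phase, and the result estimates that step's barrier in the conductor-like model of acetonitrile; that estimate has a margin of 1.3 kcal/mol (so far does the span reach from its median); no error of a continuum model is in that margin, only the spread of the shift. On the present step 34.8 kcal/mol plus 3.1 kcal/mol comes out at 37.9 kcal/mol; in the conductor-like model of acetonitrile the calculation finds 37.0 kcal/mol; the gap, 0.9 kcal/mol, lies inside the margin; with nothing added the gap would be 2.2 kcal/mol.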